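Student: Which bonds have to be made and broken in `C[CH:2]1[O:5]N[C:7](=O)[CH:9]1N>>C/[CH:2]=[CH:9]/N.O=[C:7]1N[O:5]1`, and how large is the correction to its barrier?

Tutor: C7-O5 has to form, C9-C7 and C2-O5 have to break, and C2-C9 rises to a double bond. In this step, as in every member of its class, a carbon-oxygen bond forms, a carbon-carbon bond breaks, a carbon-oxygen bond breaks and a carbon-carbon single bond becomes a double bond; the members are steps that start from one molecule, all from two public data sets and recomputed here. In the steps of one class the same bonds change and the same ones share an atom; the members have at most 10 non-hydrogen atoms.

The reactant is one molecule with a single five-membered ring, and that ring runs from C2 through O5, the ring nitrogen, C7 and C9 back to C2. The ring nitrogen carries one hydrogen. C2 carries a methyl group and one hydrogen. C9 carries an amino group and one hydrogen. C7 is the carbonyl carbon of the ring, with its oxygen doubly bonded. At the saddle point the reacting atoms C2, O5, C7 and C9 form a ring of four atoms. Two molecules stand on the product side. In `C/C=C/N` the double bond joins the carbon with the methyl group to the carbon with the amino group. In `O=[C:7]1N[O:5]1` a new three-membered ring consists of C7, O5 and the nitrogen, and C7 now bears the carbonyl oxygen, the nitrogen and O5.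

The two barriers are taken from the minimum at the reactant end of the path; one level serves throughout, B3LYP-D3(BJ)/def2-SVP, for geometries and harmonic frequencies too; free energies are for an ideal gas at 1 atm, 298.15 K; in this class one molecule passes through the saddle point. Zero-point energy, thermal enthalpy and entropy all change on the way up; the first two changes, and minus the temperature times the third, make the electronic barrier a free energy of activation. For this step the calculation gives 80.3 kcal/mol in electronic energy and 76.8 kcal/mol in free energy: its correction is -3.5 kcal/mol. -0.5 kcal/mol is the entropy term by itself: translation and nearly all rotation of the single molecule carry through to the saddle point unchanged. In the 325 steps counted for this class the median correction is -2.8 kcal/mol, four in five from -4.6 kcal/mol to -1.5 kcal/mol; this step's correction lies inside that range. On a further step of the class take 2.8 kcal/mol off the electronic barrier and keep a margin of 1.8 kcal/mol: that held in at least four of five counted steps. What the median correction gives here, 77.5 kcal/mol, misses the computed 76.8 kcal/mol by 0.7 kcal/mol: inside the margin.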